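Here is the step as drawn: `CCC[CH2:9][C@H:2](C)[O:8][C:6](SC)=[S:5]>>CCC/[CH:9]=[CH:2]/C.CS[C:6](=[O:8])[SH:5]`. C2 carries a methyl group and O8, and O8 links it to C6, which bears S5 as a double-bonded sulfur and also a methylthio group. Next door, C9 carries a propyl chain and H9. The step drawn here, read from left to right, is a Chugaev elimination. Reading the two sides against each other, the H9-S5 bond forms, and H9-C9 and C2-O8 break, in the same step. C9-C2 rises to a double bond, which is the alkene on the right. O8-C6 rises to a double bond, and C6-S5 drops to a single bond. The reacting atoms form a ring of six atoms at the transition state.

The forecaster reasoned that trading a carbon-sulfur double bond for a carbon-oxygen double bond would assist the climb. The forecaster thought that alkyl groups on both carbons would ease the barrier a little against a primary case. The forecaster expected the strong new carbonyl to make the step release energy.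

Now the height of the climb, with one convention first: what follows is electronic energy at ωB97M-V/def2-TZVP on geometries from B3LYP-D3(BJ)/def2-SVP in the gas phase, with each barrier counted from the reactant at its lowest located minimum, wherever nothing else is named. The saddle point comes with a 39.5 kcal/mol barrier in electronic energy above the reactant at its lowest located minimum at ωB97M-V/def2-TZVP//B3LYP-D3(BJ)/def2-SVP in the gas phase. The blind forecast of 33.0 kcal/mol for the barrier in electronic energy above the reactant at its lowest located minimum at ωB97M-V/def2-TZVP//B3LYP-D3(BJ)/def2-SVP in the gas phase came out 6.5 kcal/mol too low.

Electronic energy is one way of quoting this saddle point, and there are others. The next kind along brings a 35.1 kcal/mol barrier in electronic energy with zero-point energy above the reactant at its lowest located minimum at ωB97M-V/def2-TZVP//B3LYP-D3(BJ)/def2-SVP in the gas phase. Enthalpy gives a 35.3 kcal/mol barrier in enthalpy above the reactant at its lowest located minimum at ωB97M-V/def2-TZVP//B3LYP-D3(BJ)/def2-SVP in the gas phase. The harmonic treatment gives a 34.1 kcal/mol barrier in free energy (harmonic, 1 atm) above the reactant at its lowest located minimum at ωB97M-V/def2-TZVP//B3LYP-D3(BJ)/def2-SVP in the gas phase. Treating the low modes after Grimme brings a 34.6 kcal/mol barrier in free energy (low modes after Grimme, 1 atm) above the reactant at its lowest located minimum at ωB97M-V/def2-TZVP//B3LYP-D3(BJ)/def2-SVP in the gas phase.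

The standard state of a free energy for dissolved species is the fixed concentration at which every molecule is counted. The harmonic treatment on that footing gives a 34.1 kcal/mol barrier in free energy (harmonic, 1 M) above the reactant at its lowest located minimum at ωB97M-V/def2-TZVP//B3LYP-D3(BJ)/def2-SVP in the gas phase. The low-mode treatment on that footing gives a 34.6 kcal/mol barrier in free energy (low modes after Grimme, 1 M) above the reactant at its lowest located minimum at ωB97M-V/def2-TZVP//B3LYP-D3(BJ)/def2-SVP in the gas phase.

The count can also begin at a second place, and that start carries a 39.5 kcal/mol barrier in electronic energy above the minimum at the reactant end of the path at ωB97M-V/def2-TZVP//B3LYP-D3(BJ)/def2-SVP in the gas phase.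

Last comes where the step leads. The path ends with a reaction energy of 7.8 kcal/mol in electronic energy between the minima at the two ends of the path at ωB97M-V/def2-TZVP//B3LYP-D3(BJ)/def2-SVP in the gas phase. The geometry method gives a reaction energy of 6.9 kcal/mol in electronic energy between the minima at the two ends of the path at B3LYP-D3(BJ)/def2-SVP in the gas phase. Next comes a reaction energy of 11.9 kcal/mol in electronic energy between the separate, relaxed molecules of the two sides at ωB97M-V/def2-TZVP//B3LYP-D3(BJ)/def2-SVP in the gas phase. The blind forecast of -5.0 kcal/mol for the reaction energy in electronic energy between the separate, relaxed molecules of the two sides at ωB97M-V/def2-TZVP//B3LYP-D3(BJ)/def2-SVP in the gas phase came out 16.9 kcal/mol too low.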